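`Clc1ccc([C:2]#[N+:7][S-:1])cc1.CC(C)(C)[C:5]#[CH:6]`

Let us begin with what has to happen to the bonds. Two bonds have to be made, C2-C5 and S1-C6, in the reaction we have on the board: `Clc1ccc([C:2]#[N+:7][S-:1])cc1.CC(C)(C)[C:5]#[CH:6]>>CC(C)(C)[c:5]1[c:2](-c2ccc(Cl)cc2)[n:7][s:1][cH:6]1`. No bond is marked as cut in the drawing, and C2-N7 and C5-C6 both stay as bonds of the new ring.

We read the left side atom by atom. In the chlorophenyl partner, S1 carries the formal negative charge and N7 the formal positive charge. S1 is bonded to N7 alone, N7 is joined by a triple bond to C2, and C2 carries the para-chlorophenyl ring. In the alkyne, C5 carries the tert-butyl group, C6 carries a hydrogen, and a triple bond joins the two.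

The right side has a five-membered ring. Read around that ring, the atoms run S1, N7, C2, C5, C6 and back to S1, so the tert-butyl group and the aryl ring end up on neighbouring carbons. The formal charges on S1 and N7 are gone on the right.

The step drawn here, read from left to right, is a 1,3-dipolar cycloaddition of a nitrile sulfide to an alkyne.

We need a convention for the energies as we walk along the path: barriers are counted from the complex of the two partners; unless something else is named they are given in electronic energy, in the gas phase, at B3LYP-D3(BJ)/def2-SVP. For the bonds we take one too: charges are IAO charges and bond orders are Wiberg bond orders in the IAO basis.

Our eyes go to the pair C2 and C5 and to the pair S1 and C6, where the new bonds have to appear. At 25% of the stretch of the path in which the bonds change the electronic energy at B3LYP-D3(BJ)/def2-SVP in the gas phase is 20.3 kcal/mol above the complex of the two partners, with C2-C5 at 2.47 Å (bond order 0.21), S1-C6 at 2.59 Å (0.27).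

Where along this stretch does the transition state lie? The transition state comes at 26% of the stretch of the path in which the bonds change, and judged by how far the bond changes have come, the transition state is early.

How high is that saddle point? The calculation gives a barrier of 20.3 kcal/mol in electronic energy above the complex of the two partners at B3LYP-D3(BJ)/def2-SVP in the gas phase. Beside it stands a barrier of 22.6 kcal/mol in electronic energy above the complex of the two partners at ωB97M-V/def2-TZVP//B3LYP-D3(BJ)/def2-SVP in the gas phase.

Now we set the two new bonds against each other. Do S1-C6 and C2-C5 change together, or one after the other? Along the path S1-C6 and C2-C5 change together. The path has a single stage.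

Which of the two has come further at the transition state? At the transition state, S1-C6 and C2-C5 are about equally far along.

And at what point of the stretch does each reach its midpoint? S1-C6 is half changed at 47% of the stretch of the path in which the bonds change, and C2-C5 is half changed at 51% of that stretch.

Let us look once more at C2-C5 and S1-C6. At 76% of the stretch of the path in which the bonds change the electronic energy at B3LYP-D3(BJ)/def2-SVP in the gas phase is 24.2 kcal/mol below the complex of the two partners, with C2-C5 at 1.74 Å (bond order 0.95), S1-C6 at 2.08 Å (0.95). At 76% of that stretch the path is not yet at its end: the energy there lies 41.6 kcal/mol above the minimum at the product end of the path. For the step as a whole the calculation has a reaction energy of -65.8 kcal/mol in electronic energy between the minima at the two ends of the path at B3LYP-D3(BJ)/def2-SVP in the gas phase. With the geometries unchanged, a better level, ωB97M-V/def2-TZVP, gives this step a reaction energy of -74.9 kcal/mol.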